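Which bonds change in the step `COC(OC)[C:4]1=[CH:2][C@@H:6](C)[N:8]=[N:5][CH2:1]1>>COC(OC)[C:4](/[CH:2]=[CH:6]\C)=[CH2:1].[N:8]#[N:5]`, how high is its barrier, and where does that barrier stand among the steps of its class?

The reactant `COC(OC)[C:4]1=[CH:2][C@@H:6](C)[N:8]=[N:5][CH2:1]1` is a six-membered ring of four carbons and two nitrogens, with N5 and N8 joined by a double bond. N8 is bonded to C6, a ring carbon that carries a methyl group and one hydrogen and is a stereocentre. N5 is bonded to C1, a methylene carbon with no substituent. C6 is bonded to C2, which bears one hydrogen, and C2 is joined by the ring's carbon-carbon double bond to C4. C4 carries the dimethoxymethyl group and closes the ring through its bond to C1.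

The step drawn here, read from left to right, is a retro-Diels-Alder loss of dinitrogen from a 3,6-dihydropyridazine to a diene.

Two bonds break, C6-N8 and C1-N5, and the ring opens at both ends of the nitrogen pair. The two nitrogens leave as `[N:8]#[N:5]`, and the double bond N5-N8 becomes a triple bond. In the carbon chain that remains, C2-C4 drops to a single bond, C6-C2 rises to a double bond, and C4-C1 rises to a double bond. The bonds to the methyl group and to the dimethoxymethyl group stay as they are. The diene `[CH2:1]=[C:4](/[CH:2]=[CH:6]\C)C(OC)OC` is open-chain: C1 is now a terminal methylene, and C6 has lost its stereocentre and bears the methyl group and one hydrogen. That methyl group and C4 stand on the same side of the double bond C6-C2.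

Gas phase, electronic energies, barriers from the reactant at its lowest located minimum; the geometries come from B3LYP-D3(BJ)/def2-SVP.

This step's barrier is 13.7 kcal/mol at B3LYP-D3(BJ)/def2-SVP and 18.2 kcal/mol at ωB97M-V/def2-TZVP: it moves by +4.5 kcal/mol.

The class's own record, 326 steps computed alike: a median move of +3.3 kcal/mol, eight of ten from +2.5 kcal/mol to +4.4 kcal/mol: this step lies over the upper end of that span.

In eight of ten or more of these steps the class's median, added to the barrier at B3LYP-D3(BJ)/def2-SVP, gave the barrier at ωB97M-V/def2-TZVP to within 1.1 kcal/mol: on a next step of the class computed alike allow for that much.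

On this step itself 13.7 kcal/mol with the median added gives 17.0 kcal/mol, 1.2 kcal/mol from the 18.2 kcal/mol at ωB97M-V/def2-TZVP: outside that allowance.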